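Notes to self on one step: `Cl[C:3]1=[CH:5][CH:2]=[CH:8]C1.c1coc(C[CH:1]=[O:4])n1>>Cl[C@@:3]12C[C@@H:8]([CH:2]=[CH:5]1)[C@@H:1](Cc1ncco1)[O:4]2`.

The forecaster thought of the aldehyde carbonyl straight away and judged that it would be a poor partner for the ring diene because of its polarization. The step drawn here, read from left to right, is a hetero-Diels-Alder reaction of a diene with a heterodienophile. Partner A is `Cl[C:3]1=[CH:5][CH:2]=[CH:8]C1`, which bears C2, C3, C5 and C8, and partner B is `[O:4]=[CH:1]Cc1ncco1`, which bears C1 and O4.

Reading the drawing: partner A is a five-membered carbon ring with the chlorine on C3 and double bonds at C3-C5 and C2-C8. C3 and C8 are the ends of the diene, and the ring methylene joins them. Partner B has its aldehyde carbon at C1 and its carbonyl oxygen at O4, and a methylene links C1 to a ring holding oxygen and nitrogen. Two bonds form, C8-C1 and C3-O4, which gives a bridged bicycle with an oxygen in the bridge. C2-C5 rises to a double bond, while C8-C2, C5-C3 and C1-O4 each drop to a single bond.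

The forecaster reasoned that C1 would be the electrophilic end of the carbonyl and O4 a weak nucleophile. It reasoned that the chlorine lone pair would push electrons toward C8, at the far end of the diene from C3. The forecaster expected C8-C1 to be well formed at the transition state, while C3-O4 would still be long.

For the barrier, several things should count. The forecaster judged that the chlorine would slightly weaken the diene as a donor. It reasoned that the alkyl-type arm on the aldehyde would give the carbonyl no activation. The forecaster assumed that a reactive, preorganized ring diene would keep the barrier from becoming prohibitive.

The position along the path was the last question. The forecaster concluded that one bond well along and the other barely begun would put the transition state in the middle of the path overall. It thought that a product only modestly exothermic would point the same way.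

Now the calculation, one item at a time. The reacting atoms form a ring of six atoms in an endo transition state. Orbitals of the separate partners come next, and they include the HOMO of partner A at -6.0 eV at B3LYP-D3(BJ)/def2-SVP and the LUMO of partner B at -1.2 eV at B3LYP-D3(BJ)/def2-SVP. The gap from the HOMO of partner B to the LUMO of partner A at B3LYP-D3(BJ)/def2-SVP, 6.0 eV, is larger than the gap from the HOMO of partner A to the LUMO of partner B at B3LYP-D3(BJ)/def2-SVP, 4.8 eV.

Then the energies: what follows is electronic energy at ωB97M-V/def2-TZVP on geometries from B3LYP-D3(BJ)/def2-SVP in the gas phase, with each barrier counted from the separated molecules, wherever nothing else is named. Across the whole step the calculation gives a -15.7 kcal/mol reaction energy at ωB97M-V/def2-TZVP//B3LYP-D3(BJ)/def2-SVP in the gas phase, in electronic energy, between the separate, relaxed molecules of the two sides. The climb comes out as a barrier of 16.2 kcal/mol at ωB97M-V/def2-TZVP//B3LYP-D3(BJ)/def2-SVP in the gas phase, in electronic energy, above the separated molecules. The blind forecast of 26.0 kcal/mol for the barrier in electronic energy above the separated molecules at ωB97M-V/def2-TZVP//B3LYP-D3(BJ)/def2-SVP in the gas phase came out 9.8 kcal/mol too high.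

Geometry next. The product has C8-C1 measuring 1.57 Å at the product end of the path and C3-O4 measuring 1.45 Å. The optimised saddle point has C8-C1 measuring 1.91 Å at the transition state. The forecast of 2.05 Å for C8-C1 came out 0.14 Å too long, which counts as a hit. For the carbon-oxygen bond, the same structure has C3-O4 measuring 2.14 Å. On that distance, the forecast of 2.40 Å for C3-O4 came out 0.26 Å too long.

Electrons now, and a note on the terms: charges are IAO charges and bond orders are Wiberg bond orders in the IAO basis, at B3LYP-D3(BJ)/def2-SVP. The two new bonds carry a C8-C1 bond order of 0.54 at the transition state and a C3-O4 bond order of 0.29. Around the ring of reacting atoms sit a C2-C5 bond order of 1.46, a C8-C2 bond order of 1.30 and a C5-C3 bond order of 1.38. The carbonyl has a C1-O4 bond order of 1.40. Partner A has given up 0.29 e of charge at the transition state, and partner B has taken up 0.29 e of charge at the transition state. The carbonyl atoms start with a charge of 0.28 e on C1 at the reactant end of the path and a charge of -0.38 e on O4. The saddle point puts a charge of 0.16 e on C1 at the transition state and a charge of -0.49 e on O4 on them. The diene ends start with a charge of -0.16 e on C8 at the reactant end of the path and a charge of -0.01 e on C3. At the saddle point they have a charge of -0.14 e on C8 at the transition state and a charge of 0.11 e on C3.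

How far have the bonds come? C8-C1 has covered 56% of the way to its product bond order, and C3-O4 has covered 31% of the way to its product bond order. C8-C1 is further along than C3-O4 at the transition state. The two forming bonds have made 44% of their change in bond order on average at the transition state. The path has a single stage. On the position along the path, the blind forecast that the transition state would be central holds: this is a central transition state.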